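`C[C:8]#[CH:9].CC(C)[S:1][OH:2]>>CC(C)[S@@:1]([C:8](C)=[CH2:9])=[O:2]`

`C[C:8]#[CH:9].C1CCC([S:1][OH:2])C1>>C[C:8](=[CH2:9])[S@:1](C1CCCC1)=[O:2]`

The two reactions drawn here belong to one class: read from left to right, each is a syn addition of a sulfenic acid to an alkyne over five centres, giving the vinyl sulfoxide.

In both the isopropyl member and the cyclopentyl member, one partner is propyne: C8 carries a methyl group, the terminal C9 carries a hydrogen, and a triple bond joins C9 to C8. The other partner in each is a sulfenic acid, in which S1 is singly bonded to O2 and O2 carries the hydrogen H2. In the same step, C9-H2 forms, C8-S1 forms and O2-H2 breaks. H2 thus passes from oxygen to the terminal carbon, while sulfur attaches to the internal carbon of the alkyne. The one group that differs stands directly on S1, an atom that gains a bond. In the isopropyl member, S1 is attached to a carbon bearing two methyl groups; in the cyclopentyl member, it is attached to a ring carbon. The cyclopentyl group is a saturated ring of five carbon atoms. Each product is a vinyl sulfoxide. Its S1 bears the varied group, O2, drawn with a double bond to sulfur, and C8. That C8 retains its methyl group, and C9-C8 is drawn as a double bond to a methylene end.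

The two barriers have the same kind of zero: the separated molecules; gaps of 1.0 kcal/mol or less are left uncalled; the numbers compared are electronic energies in the gas phase; both levels use one set of geometries, optimised at B3LYP-D3(BJ)/def2-SVP.

At B3LYP/def2-SVP, the isopropyl member has a barrier of 15.0 kcal/mol and the cyclopentyl member one of 13.9 kcal/mol, a gap of 1.1 kcal/mol with the cyclopentyl member as the lower.

The isopropyl member's barrier stands at 8.4 kcal/mol and the cyclopentyl member's at 7.5 kcal/mol at B3LYP-D3(BJ)/def2-SVP; at 0.9 kcal/mol apart the two are too close to call.

Going from B3LYP/def2-SVP to B3LYP-D3(BJ)/def2-SVP, the barrier of the isopropyl member moves by -6.6 kcal/mol, that of the cyclopentyl member by -6.4 kcal/mol: the gap (the cyclopentyl member's barrier less the isopropyl member's) goes from -1.1 kcal/mol to -0.9 kcal/mol and so moves by 0.2 kcal/mol.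

With 212 pairs of 169 reactions of this class counted, the same change of level moves a barrier by 6.9 kcal/mol in the median and a pair's gap by 0.5 kcal/mol, sizes without sign; eight of ten gaps move by 1.2 kcal/mol or less; of the 98 pairs whose gap is called at B3LYP/def2-SVP, the order at B3LYP-D3(BJ)/def2-SVP is the same in 79, the reverse in none and too close to call in 19; this pair is one of those counted.

Where a further pair of the class comes in, what the gap is at B3LYP/def2-SVP serves as the estimate at B3LYP-D3(BJ)/def2-SVP, and eight of ten stay within 1.2 kcal/mol of that; against a gap's 0.5 kcal/mol, a barrier's own median move is 6.9 kcal/mol: twice as much or more; how true either level is lies outside these numbers.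

This pair's gap moves by 0.2 kcal/mol, within the allowance of 1.2 kcal/mol; the pair's order, called at B3LYP/def2-SVP, comes too close to call at B3LYP-D3(BJ)/def2-SVP.

How often such an estimate holds was counted on some computed cases of the class; for further cases it may hold less often.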